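Before any energy, what sits on the reacting atoms? The reaction as drawn is `COC[N:6]=[N+:7]=[N-:3].Fc1cccc([C:2]#[CH:5])c1>>COC[n:6]1[n:7][n:3][c:2](-c2cccc(F)c2)[cH:5]1`. In the azide, N6 carries the methoxymethyl group, N7 is the middle nitrogen with the formal positive charge, and N3 is the terminal nitrogen with the formal negative charge. On the alkyne, C2 carries the fluorophenyl ring and C5 carries a hydrogen. N6-C5 forms, N3-C2 forms, and the product holds a five-membered ring of three nitrogens and two carbons. As drawn, from left to right, this step is a 1,3-dipolar cycloaddition of an azide to an alkyne.

A barrier means little until its conditions are named, so what are they? The saddle point and the minima on both sides were optimised at B3LYP-D3(BJ)/def2-SVP, and each further level below is a single point on those structures. The level here is B3LYP-D3(BJ)/def2-SVP in the gas phase and the kind of energy electronic energy, save where another is named; a barrier is measured from the separated molecules.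

Three questions stay open. How high is the barrier at the level that found the structures? What do the other levels give for this saddle point? How far does each stand from the first figure?

Between the azide and the alkyne and their saddle point, the calculation places a barrier of 14.4 kcal/mol in electronic energy above the separated molecules at B3LYP-D3(BJ)/def2-SVP in the gas phase. Does the dispersion term carry weight here? Strip it off and the step shows a barrier of 20.7 kcal/mol in electronic energy above the separated molecules at B3LYP/def2-SVP//B3LYP-D3(BJ)/def2-SVP in the gas phase. Change the basis set as well and the step shows a barrier of 19.7 kcal/mol in electronic energy above the separated molecules at B3LYP/6-31G(d)//B3LYP-D3(BJ)/def2-SVP in the gas phase. What of another functional on the original basis set? The two reactants then face a barrier of 14.1 kcal/mol in electronic energy above the separated molecules at PBE0-D3(BJ)/def2-SVP//B3LYP-D3(BJ)/def2-SVP in the gas phase. Two further levels remain, each with its own functional and basis set. One of them assigns the step a barrier of 19.8 kcal/mol in electronic energy above the separated molecules at ωB97X-D/6-311+G(d,p)//B3LYP-D3(BJ)/def2-SVP in the gas phase. The other assigns it a barrier of 20.0 kcal/mol in electronic energy above the separated molecules at ωB97M-V/def2-TZVP//B3LYP-D3(BJ)/def2-SVP in the gas phase.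

The ring product deserves the same scrutiny: where does it lie relative to the separated reactants? The starting level has a reaction energy in electronic energy between the separate, relaxed molecules of the two sides at B3LYP-D3(BJ)/def2-SVP in the gas phase that comes to -75.7 kcal/mol. Stripped of the dispersion term, the step has a reaction energy in electronic energy between the separate, relaxed molecules of the two sides at B3LYP/def2-SVP//B3LYP-D3(BJ)/def2-SVP in the gas phase that comes to -69.8 kcal/mol. The other basis set brings a reaction energy in electronic energy between the separate, relaxed molecules of the two sides at B3LYP/6-31G(d)//B3LYP-D3(BJ)/def2-SVP in the gas phase that comes to -70.5 kcal/mol. The second functional brings a reaction energy in electronic energy between the separate, relaxed molecules of the two sides at PBE0-D3(BJ)/def2-SVP//B3LYP-D3(BJ)/def2-SVP in the gas phase that comes to -85.2 kcal/mol. The remaining two bring a reaction energy in electronic energy between the separate, relaxed molecules of the two sides at ωB97X-D/6-311+G(d,p)//B3LYP-D3(BJ)/def2-SVP in the gas phase that comes to -76.3 kcal/mol and a reaction energy in electronic energy between the separate, relaxed molecules of the two sides at ωB97M-V/def2-TZVP//B3LYP-D3(BJ)/def2-SVP in the gas phase that comes to -75.4 kcal/mol.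

How far, then, does each barrier stand from the one at the level that found the structures? Start with the dispersion term. At B3LYP-D3(BJ)/def2-SVP, in electronic energy, the D3(BJ) dispersion term lowers the barrier, counted from the separated molecules, by 6.3 kcal/mol. For the other basis set, set against B3LYP-D3(BJ)/def2-SVP, B3LYP/6-31G(d)//B3LYP-D3(BJ)/def2-SVP raises the barrier, counted from the separated molecules, by 5.3 kcal/mol, both in electronic energy in the gas phase (this shift includes the effect of dropping the dispersion correction). Turning to the second functional, set against B3LYP-D3(BJ)/def2-SVP, PBE0-D3(BJ)/def2-SVP//B3LYP-D3(BJ)/def2-SVP moves the barrier, counted from the separated molecules, by 0.3 kcal/mol, which counts as about the same, both in electronic energy in the gas phase. Of the last two levels, the calculation has this for the first: set against B3LYP-D3(BJ)/def2-SVP, ωB97X-D/6-311+G(d,p)//B3LYP-D3(BJ)/def2-SVP raises the barrier, counted from the separated molecules, by 5.4 kcal/mol, both in electronic energy in the gas phase. And for the final one, set against B3LYP-D3(BJ)/def2-SVP, ωB97M-V/def2-TZVP//B3LYP-D3(BJ)/def2-SVP raises the barrier, counted from the separated molecules, by 5.6 kcal/mol, both in electronic energy in the gas phase.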